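At the reactant end of the path the molecule is a six-membered ring, `O=[S@@:5]1[CH2:4][CH:9]=[CH:8][C@@H:6](C2CC2)[O:3]1`, with its ring bonds all intact. Going round it, S5 carries a doubly bonded oxygen outside the ring and is bonded to O3 and to the methylene carbon C4; C4 is joined to C9, C9 is doubly bonded to C8, C8 is joined to C6, and C6 bears the cyclopropyl group and closes the ring through O3. With the reacting atoms labelled, the step as drawn is `O=[S@@:5]1[CH2:4][CH:9]=[CH:8][C@@H:6](C2CC2)[O:3]1>>O=[S:5]=[O:3].C1CC1/[CH:6]=[CH:8]\[CH:9]=[CH2:4]`. As drawn, from left to right, this step is a retro-hetero-Diels-Alder loss of sulfur dioxide from a sultine to a diene.

Two bonds of the ring break, C4-S5 and C6-O3, and the ring comes apart into two molecules: sulfur dioxide, `O=[S:5]=[O:3]`, in which S5 keeps both its oxygens, and the diene `[CH2:4]=[CH:9]/[CH:8]=[CH:6]\C1CC1`, a chain of the four carbons C4, C9, C8 and C6 with the cyclopropyl group on C6. Comparing the two sides of the drawing, C4-C9 rises to a double bond, C8-C6 rises to a double bond, O3-S5 rises to a double bond, and C9-C8 drops to a single bond. At the transition state the reacting atoms form a ring of six atoms, and the shape is endo. That leaves three things open: where the transition state lies, how high it stands, and what the two breaking bonds look like there and past it.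

Two conventions come in here. Barriers are counted from the minimum at the reactant end of the path; unless something else is named they are given in electronic energy, in the gas phase, at B3LYP-D3(BJ)/def2-SVP. Bond orders are Wiberg bond orders in the IAO basis. Where on the path, then, does the transition state lie? The transition state comes at 46% of the stretch of the path in which the bonds change.

How far have the two breaking bonds come at that point, going by their bond orders? The two breaking bonds have made 57% of their change in bond order at the transition state, on average: by that measure (under 40% early, over 60% late) it is central; where it lies on the way, in per cent of the stretch, is another measure. The path runs in one stage.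

How high is the climb to it? The calculation gives a barrier in electronic energy above the minimum at the reactant end of the path at B3LYP-D3(BJ)/def2-SVP in the gas phase that comes to 22.3 kcal/mol. Beside it stands a barrier in electronic energy above the minimum at the reactant end of the path at ωB97M-V/def2-TZVP//B3LYP-D3(BJ)/def2-SVP in the gas phase that comes to 27.7 kcal/mol.

How far apart are C4 and S5, and C6 and O3, at the top of the path? 46% into the stretch of the path in which the bonds change, the electronic energy at B3LYP-D3(BJ)/def2-SVP in the gas phase stands at 22.3 kcal/mol above the minimum at the reactant end of the path; C4-S5 is 2.25 Å long (bond order 0.42), C6-O3 is 2.00 Å long (0.36).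

And how far apart do C4 and S5, and C6 and O3, stand at a point past the top? 76% into that stretch the energy stands at 16.3 kcal/mol; C4-S5 is 2.54 Å long (bond order 0.17), C6-O3 is 2.39 Å long (0.09). The point at 76% of that stretch is not the path's end: its energy stands 7.3 kcal/mol above the minimum at the product end of the path. The step comes with a 9.0 kcal/mol reaction energy in electronic energy between the minima at the two ends of the path at B3LYP-D3(BJ)/def2-SVP in the gas phase.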